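`C[C:6](=[O:7])[C@H:8](C1CCC1)[SiH:2](C)C>>C/[C:6]([O:7][SiH:2](C)C)=[CH:8]\C1CCC1`

`C[C:6](=[O:7])[C@H:8](c1ccccn1)[SiH:2](C)C>>C/[C:6]([O:7][SiH:2](C)C)=[CH:8]\c1ccccn1`

As drawn, from left to right, either reaction is a 1,3-shift of a silyl group from carbon to oxygen.

The single change between the two structures is the group on C8: a cyclobutyl group in the cyclobutyl member and a 2-pyridyl group in the 2-pyridyl member. The cyclobutyl group is a saturated ring of four carbon atoms; the 2-pyridyl group is a six-membered ring of five carbon atoms and one nitrogen atom, attached through the ring carbon next to the nitrogen. Each reactant is a methyl ketone. Its carbonyl carbon C6 bears a methyl group and the oxygen O7, and is bonded to the stereocentre C8. Besides the varied group, C8 carries one hydrogen and the silicon atom Si2, which in turn bears two methyl groups and one hydrogen. In both reactions the Si2-O7 bond forms and the Si2-C8 bond breaks. The C8-C6 bond rises to a double bond, and the C6-O7 bond drops to a single bond. The varied group stands directly on C8, an atom that loses a bond in the reaction. Each product is a silyl enol ether, with the dimethylsilyl group on O7 and the varied group on the alkene carbon C8.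

One set of geometries, from B3LYP-D3(BJ)/def2-SVP, serves both kinds of energy, and the harmonic frequencies come from there too; no lower barrier is named where the two lie within 1.0 kcal/mol; both members' barriers are counted from the reactant at its lowest located minimum; all barriers here come from one level, B3LYP-D3(BJ)/def2-SVP, in the gas phase; the zero-point-corrected energy is the electronic energy plus the zero-point energy of the harmonic vibrations. In electronic energy one finds a barrier of 33.7 kcal/mol for the cyclobutyl member and of 27.0 kcal/mol for the 2-pyridyl member: the two lie 6.7 kcal/mol apart, and the 2-pyridyl member has the lower barrier. In the zero-point-corrected energy the calculation gives 32.5 kcal/mol for the cyclobutyl member and 26.1 kcal/mol for the 2-pyridyl member; the gap is 6.4 kcal/mol, and the lower barrier is the 2-pyridyl member's. Between electronic energy and the zero-point-corrected energy the two barriers move by -1.2 kcal/mol (the cyclobutyl member) and -0.9 kcal/mol (the 2-pyridyl member); the gap, the 2-pyridyl member's barrier less the cyclobutyl member's, goes from -6.7 kcal/mol to -6.4 kcal/mol: a move of 0.3 kcal/mol. For the 196 pairs counted in this class, which 185 reactions make up, by size, the median move is 0.9 kcal/mol for a barrier and 0.2 kcal/mol for a gap, and eight gaps of ten move by 0.3 kcal/mol or less; 127 of the pairs have a gap that is called in electronic energy: in the zero-point-corrected energy the order is kept in 122 of these, turned round in none and too close to call in 5; the count takes in this pair too. Should a further pair of this class come up, the estimate of the gap in the zero-point-corrected energy is the gap in electronic energy, to within 0.3 kcal/mol in eight cases of ten; the barriers themselves move at least twice as far: 0.9 kcal/mol in the median against 0.2 kcal/mol; how true the harmonic treatment is lies outside these numbers. Worked on this pair: a move of 0.3 kcal/mol, within the allowance of 0.3 kcal/mol; the pair's order holds: the 2-pyridyl member has the lower barrier in electronic energy and in the zero-point-corrected energy.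

How often such an estimate holds was counted on some computed cases of the class; for further cases it may hold less often.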